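Reading `N#C[C:1]1=[C:6](C2CC2)[C@H:7]2O[C@@H:4]1[CH:8]=[CH:5]2>>N#C[C:1]#[C:6]C1CC1.o1[cH:7][cH:5][cH:8][cH:4]1` as drawn, I start at the ring double bond C1-C6: a cyano group sits on C1 and a cyclopropyl group on C6. The step drawn here, read from left to right, is a retro-Diels-Alder loss of an alkyne from a 7-oxanorbornadiene to a furan. Left side, one molecule: a bicycle with seven ring atoms, six carbons and one oxygen, and two carbon-carbon double bonds. Its bridgeheads are C4 and C7, each with one hydrogen and each bonded to the bridging oxygen; C4 is also bonded to C1, and C7 to C6. The other double bond, C5-C8, links the bridgeheads on the opposite side, with C5 on C7 and C8 on C4. Right side, two molecules: `N#C[C:1]#[C:6]C1CC1`, the alkyne, and `[cH:8]1[cH:5][cH:7]o[cH:4]1`, furan, a ring of five atoms. Two bonds break, C7-C6 and C4-C1, one at each bridgehead. Both end on the carbons of the ring double bond, so C1 and C6 separate as a unit with their cyano and cyclopropyl groups. C4, C5, C7, C8 and the oxygen make up the furan. Every bond on the product side links a pair of atoms already bonded in the bicycle, so no new connection appears. What is new is bond order as drawn. C1-C6 rises to a triple bond. C7-C5 rises to a double bond, and so does C8-C4. C5-C8 drops to a single bond. The class is one in which one molecule becomes two; a single level serves throughout, B3LYP-D3(BJ)/def2-SVP in the gas phase, for geometries and harmonic frequencies too; the two reaction energies told here are taken between the separate, relaxed molecules of the two sides, as the product side's energy less the reactant side's; 298.15 K, every species an ideal gas at 1 atm. For this step the calculation gives a reaction energy of 11.9 kcal/mol in electronic energy and of -4.0 kcal/mol in free energy: its correction is -15.9 kcal/mol. By itself the entropy term is -13.8 kcal/mol: each of the two products has translation and rotation of its own, where the one reactant had a single share; beside the entropy term stands -2.1 kcal/mol of zero-point energy and thermal enthalpy. Leaving the class aside and counting all 8,144 computed steps in which one molecule becomes two, none larger than 24 non-hydrogen atoms, the middle one of the corrections is -15.1 kcal/mol; four in five stay between -17.1 kcal/mol and -13.3 kcal/mol; so a step of no known class is estimated by its electronic reaction energy less 15.1 kcal/mol, with 2.0 kcal/mol as the margin. That margin comes from the steps counted, most of which lose a small molecule, and does not hold for every class: many steps that split a molecule take off about 18 kcal/mol. Counting this class alone, 242 steps give a median correction of -15.6 kcal/mol, four in five between -17.3 kcal/mol and -14.8 kcal/mol; this step lies inside that range. The finer rule puts the reaction energy in free energy of a further step of the class at its electronic reaction energy less 15.6 kcal/mol, margin 1.7 kcal/mol, that range's farthest reach from its median; neither margin says how accurate a reaction energy is at this level: each measures the spread of the correction. This step by the coarser rule: -3.2 kcal/mol, against -4.0 kcal/mol from the calculation, a gap of 0.8 kcal/mol, inside that rule's margin of 2.0 kcal/mol. The class's rule yields 11.9 kcal/mol less 15.6 kcal/mol, that is -3.7 kcal/mol, and leaves 0.3 kcal/mol to the computed -4.0 kcal/mol: inside the class's margin of 1.7 kcal/mol; on this step the class's rule is the closer of the two.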